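`O=[C:5]=[CH:7]Cl.CCC[CH:1]=[O:2]`

Bonds to make and change: C7-C1 forms, C5-O2 forms, C7-C5 drops to a single bond, and C1-O2 drops to a single bond. Nothing else in either molecule changes its connections. Written out with labels, the whole thing is `O=[C:5]=[CH:7]Cl.CCC[CH:1]=[O:2]>>CCC[C@@H:1]1[C@H:7](Cl)[C:5](=O)[O:2]1`.

Now the partners, atom by atom. One molecule is chloroketene, `O=[C:5]=[CH:7]Cl`. C5 is the middle carbon of its cumulated unit: it has a double bond to the oxygen, a double bond to C7, and no hydrogen. C7 is the end carbon and carries one chlorine and one hydrogen. The other molecule is butanal, `CCC[CH:1]=[O:2]`. C1 is its formyl carbon, double-bonded to O2, and it carries one hydrogen and a straight propyl chain. O2 has no other substituent.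

Note for later: each molecule gives two neighbouring atoms to the new ring, C5 and C7 from chloroketene, C1 and O2 from butanal.

The product, `CCC[C@H]1OC(=O)[C@H]1Cl`, is a cyclic ester with a four-membered ring. With labels it is `CCC[C@@H:1]1[C@H:7](Cl)[C:5](=O)[O:2]1`, and going round the ring the atoms run C1, C7, C5, O2. Where everything ends up: the original ketene oxygen stays on C5 as the carbonyl oxygen outside the ring, so C5 is now the ester carbon. O2 is the ring oxygen, between C5 and C1. The chlorine stays on C7 along with its hydrogen, and C7 sits right next to the carbonyl carbon. The propyl chain and the former formyl hydrogen stay on C1, which is bonded to the ring oxygen. So chlorine and propyl end up on neighbouring ring carbons. C1 and C7 are both stereocentres as drawn, and neither starting molecule has one.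

A card of this reaction's class is counted over 36 reactions that we have computed ourselves, each with a path that joins its two ends; each is, as drawn, a [2+2] cycloaddition of a ketene with a carbonyl compound to a beta-lactone; all of them pair a monosubstituted ketene with an aliphatic aldehyde, and vary in the group on the ketene's end carbon and in the group that bears the formyl group. Energies are electronic energies at ωB97M-V/def2-TZVP//B3LYP-D3(BJ)/def2-SVP in the gas phase; a barrier counts from the separated molecules. The card's median barrier is 17.1 kcal/mol, and eight of ten of its barriers lie between 11.7 kcal/mol and 22.3 kcal/mol. As an estimate for a member left out, the median of the others has a mean absolute error of 3.3 kcal/mol; for 44% of the members it lies within two kcal/mol. The card's estimate for this reaction, made without it, comes to 17.0 kcal/mol. The barrier from the calculation itself is 17.4 kcal/mol. This barrier lies inside the span in which eight of ten of the card's barriers lie. The estimate missed by 0.4 kcal/mol, too low; that is smaller than the card's mean error of 3.3 kcal/mol. At the saddle point, C7-C1: between 2.17 Å and 2.48 Å in eight of ten of the card's reactions, 2.29 Å by the card's estimate, 2.35 Å in the calculation; C5-O2: between 1.66 Å and 1.99 Å in eight of ten of the card's reactions, 1.88 Å by the card's estimate, 1.78 Å in the calculation. As judged by how far its bonds have changed, the saddle point is early.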